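Which bonds have to be made and broken in `CC(C)[CH:1]=[C:5]=O.CC(C)[CH:6]=[C:4]=O>>CC(C)[C@@H:1]1[C:5](=O)[C@@H:6](C(C)C)[C:4]1=O`? Two bonds form, C1-C4 and C5-C6. C1-C5 drops to a single bond, and C6-C4 drops to a single bond. No bond breaks outright in the drawing. The product is drawn with a four-membered ring whose corners alternate between carbonyl carbons and carbons bearing an isopropyl group.

As drawn, from left to right, this step is a [2+2] cycloaddition of two ketenes to a cyclobutane-1,3-dione.

What has to be known next is how high the saddle point between those two molecules stands, and whether one number can stand for that height at all. Which kind of energy is meant? From which starting point is it counted? Does the method matter?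

A height needs a convention: the level is ωB97M-V/def2-TZVP//B3LYP-D3(BJ)/def2-SVP in the gas phase and the energies are given in electronic energy, unless something else is named; a barrier is counted from the separated molecules. On that footing, the step has to cross a barrier of 16.7 kcal/mol in electronic energy above the separated molecules at ωB97M-V/def2-TZVP//B3LYP-D3(BJ)/def2-SVP in the gas phase.

That number treats the atoms as motionless, and a sceptic asks what vibration adds. What does zero-point energy do to it? The calculation places the saddle point at a barrier of 18.0 kcal/mol in electronic energy with zero-point energy above the separated molecules at ωB97M-V/def2-TZVP//B3LYP-D3(BJ)/def2-SVP in the gas phase. Enthalpy is the next thing to check. The step then shows a barrier of 17.5 kcal/mol in enthalpy above the separated molecules at ωB97M-V/def2-TZVP//B3LYP-D3(BJ)/def2-SVP in the gas phase.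

Free energy comes next, and here two further choices have to be pinned down: how the low modes are treated, and which standard state applies. The saddle point now stands at a barrier of 30.3 kcal/mol in free energy (harmonic, 1 atm) above the separated molecules at ωB97M-V/def2-TZVP//B3LYP-D3(BJ)/def2-SVP in the gas phase. What happens when the low modes are handled differently? Here the step comes to a barrier of 31.3 kcal/mol in free energy (low modes after Grimme, 1 atm) above the separated molecules at ωB97M-V/def2-TZVP//B3LYP-D3(BJ)/def2-SVP in the gas phase.

The standard state of a free energy for dissolved species is the reference concentration at which each species is counted. Does a change of that reference move the height as well? The calculation now has a barrier of 28.4 kcal/mol in free energy (harmonic, 1 M) above the separated molecules at ωB97M-V/def2-TZVP//B3LYP-D3(BJ)/def2-SVP in the gas phase. Its partner value is a barrier of 29.4 kcal/mol in free energy (low modes after Grimme, 1 M) above the separated molecules at ωB97M-V/def2-TZVP//B3LYP-D3(BJ)/def2-SVP in the gas phase.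

One doubt remains: the method. The structures can stay as they are while the energy is evaluated anew. Keeping the structures of the saddle point and of the minima on both sides as B3LYP-D3(BJ)/def2-SVP gave them, the barrier in electronic energy above the separated molecules in the gas phase is 12.8 kcal/mol at B3LYP-D3(BJ)/def2-SVP, 16.6 kcal/mol at M06-2X/6-311+G(d,p), 16.8 kcal/mol at ωB97X-D/def2-TZVP and 16.7 kcal/mol at ωB97M-V/def2-TZVP. How large is each gap to the method that produced the geometry? Set against B3LYP-D3(BJ)/def2-SVP, M06-2X/6-311+G(d,p)//B3LYP-D3(BJ)/def2-SVP raises the barrier, counted from the separated molecules, by 3.8 kcal/mol, both in electronic energy in the gas phase. Set against B3LYP-D3(BJ)/def2-SVP, ωB97X-D/def2-TZVP//B3LYP-D3(BJ)/def2-SVP raises the barrier, counted from the separated molecules, by 4.0 kcal/mol, both in electronic energy in the gas phase.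

Only one question is left: where does the step lead once the ring has closed? The step ends with a reaction energy in electronic energy between the minima at the two ends of the path at B3LYP-D3(BJ)/def2-SVP in the gas phase that comes to -27.5 kcal/mol. Beside it stands a reaction energy in electronic energy between the minima at the two ends of the path at ωB97M-V/def2-TZVP//B3LYP-D3(BJ)/def2-SVP in the gas phase that comes to -27.4 kcal/mol.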